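The bonds to be made can be read straight off the labelled reaction `C[N:7]=[N+:3]=[N-:5].COC(OC)[C:4]#[C:9]C>>COC(OC)[c:4]1[n:7](C)[n:3][n:5][c:9]1C`. Two new bonds form: N7-C4 and N5-C9. N7 is the azide nitrogen that carries the methyl group, N5 is the terminal nitrogen at the other end of the azide, and N3 stands between them. On the alkyne, C4 bears the carbon with the two methoxy groups, and C9 bears a methyl group. The two ends of the azide thus span the two alkyne carbons, and the drawn product holds a five-membered ring of N7, N3, N5, C9 and C4. N7-N3, N3-N5 and C4-C9 remain as links within that ring. As drawn, from left to right, this step is a 1,3-dipolar cycloaddition of an azide to an alkyne.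

The saddle point and the minima on both sides were optimised at B3LYP-D3(BJ)/def2-SVP in the gas phase, and at the saddle point the reacting atoms form a ring of five atoms. Every other level here is a single point on those geometries. How high is the barrier at the level of the geometries themselves? What do B3LYP/6-31G(d) and B3LYP-D3(BJ)/6-31G(d) give as single points? And how far does each of those values lie from the first one?

Unless something else is named, barriers are counted from the separated molecules and given in electronic energy, in the gas phase, at B3LYP-D3(BJ)/def2-SVP. For the level of the geometries, the calculation arrives at a barrier that comes to 10.0 kcal/mol in electronic energy above the separated molecules at B3LYP-D3(BJ)/def2-SVP in the gas phase. The first single point gives a barrier that comes to 16.7 kcal/mol in electronic energy above the separated molecules at B3LYP/6-31G(d)//B3LYP-D3(BJ)/def2-SVP in the gas phase. The second single point yields a barrier that comes to 9.6 kcal/mol in electronic energy above the separated molecules at B3LYP-D3(BJ)/6-31G(d)//B3LYP-D3(BJ)/def2-SVP in the gas phase.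

The same three levels also describe the reaction as a whole, from the two separate reactants to the ring product. The level of the geometries gives a -79.1 kcal/mol reaction energy in electronic energy between the separate, relaxed molecules of the two sides at B3LYP-D3(BJ)/def2-SVP in the gas phase. From the first single point comes a -71.5 kcal/mol reaction energy in electronic energy between the separate, relaxed molecules of the two sides at B3LYP/6-31G(d)//B3LYP-D3(BJ)/def2-SVP in the gas phase. The second single point yields a -79.4 kcal/mol reaction energy in electronic energy between the separate, relaxed molecules of the two sides at B3LYP-D3(BJ)/6-31G(d)//B3LYP-D3(BJ)/def2-SVP in the gas phase.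

Now the barrier again, with each single point set against the level of the geometries, in the same order. Going from B3LYP-D3(BJ)/def2-SVP to B3LYP/6-31G(d)//B3LYP-D3(BJ)/def2-SVP, in electronic energy in the gas phase, raises the barrier, counted from the separated molecules, by 6.7 kcal/mol. For the second single point, going from B3LYP-D3(BJ)/def2-SVP to B3LYP-D3(BJ)/6-31G(d)//B3LYP-D3(BJ)/def2-SVP, in electronic energy in the gas phase, moves the barrier, counted from the separated molecules, by 0.4 kcal/mol: the two values count as about the same.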